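Two bonds have to break in `CC(=O)N(C)[C@@H:5]1[CH2:4][C@H:2]2[CH:11]=[CH:9][C@@H:3]1[CH:10]=[CH:1]2>>CC(=O)N(C)[CH:5]=[CH2:4].[cH:2]1[cH:11][cH:9][cH:3][cH:10][cH:1]1`, C2-C4 and C3-C5, and none has to form. C2 and C3 are the bridgehead carbons of the bicycle. One bridge runs through C4 and C5, a methylene carbon and the carbon that carries the amide nitrogen with its methyl and acetyl groups. The other two bridges run through C11 and C9 and through C1 and C10, each drawn with a double bond between its two carbons. On the product side, C5-C4 rises to a double bond in the departing alkene, and the six-membered ring of C2, C11, C9, C3, C10 and C1 remains as the arene. The step drawn here, read from left to right, is a retro-Diels-Alder loss of an alkene from a bicyclooctadiene to an arene.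

The saddle point and the minima on both sides were optimised at B3LYP-D3(BJ)/def2-SVP, and every other level is a single point on those geometries. How high is the barrier at the level of the geometry, and what does the reaction energy come to? What does each other level assign to the same structures, and how far does its barrier stand from the first value? Energies are given in electronic energy at B3LYP-D3(BJ)/def2-SVP in the gas phase, unless something else is named, and a barrier is counted from the reactant at its lowest located minimum.

The step has a barrier in electronic energy above the reactant at its lowest located minimum at B3LYP-D3(BJ)/def2-SVP in the gas phase that comes to 25.6 kcal/mol. Its balance between the two sides is a -12.2 kcal/mol reaction energy in electronic energy between the separate, relaxed molecules of the two sides at B3LYP-D3(BJ)/def2-SVP in the gas phase.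

Two of the remaining levels share a functional and differ in basis set. The first of them assigns this saddle point a barrier in electronic energy above the reactant at its lowest located minimum at M06-2X/6-311+G(d,p)//B3LYP-D3(BJ)/def2-SVP in the gas phase that comes to 29.8 kcal/mol. Beside it stands a -8.5 kcal/mol reaction energy in electronic energy between the separate, relaxed molecules of the two sides at M06-2X/6-311+G(d,p)//B3LYP-D3(BJ)/def2-SVP in the gas phase. In electronic energy in the gas phase, the change from B3LYP-D3(BJ)/def2-SVP to M06-2X/6-311+G(d,p)//B3LYP-D3(BJ)/def2-SVP raises the barrier, counted from the reactant at its lowest located minimum, by 4.2 kcal/mol.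

What does the second basis set give on the same structures? The saddle point now carries a barrier in electronic energy above the reactant at its lowest located minimum at M06-2X/def2-TZVP//B3LYP-D3(BJ)/def2-SVP in the gas phase that comes to 29.2 kcal/mol. The balance of the step is a -11.5 kcal/mol reaction energy in electronic energy between the separate, relaxed molecules of the two sides at M06-2X/def2-TZVP//B3LYP-D3(BJ)/def2-SVP in the gas phase. In electronic energy in the gas phase, the change from B3LYP-D3(BJ)/def2-SVP to M06-2X/def2-TZVP//B3LYP-D3(BJ)/def2-SVP raises the barrier, counted from the reactant at its lowest located minimum, by 3.7 kcal/mol.

The last level brings another functional, with the basis set of the first single point. Here the saddle point carries a barrier in electronic energy above the reactant at its lowest located minimum at ωB97X-D/6-311+G(d,p)//B3LYP-D3(BJ)/def2-SVP in the gas phase that comes to 33.1 kcal/mol. The two sides are separated by a -7.6 kcal/mol reaction energy in electronic energy between the separate, relaxed molecules of the two sides at ωB97X-D/6-311+G(d,p)//B3LYP-D3(BJ)/def2-SVP in the gas phase. In electronic energy in the gas phase, the change from B3LYP-D3(BJ)/def2-SVP to ωB97X-D/6-311+G(d,p)//B3LYP-D3(BJ)/def2-SVP raises the barrier, counted from the reactant at its lowest located minimum, by 7.5 kcal/mol.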